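The forecaster had the drawn structures, the bonds that change, the level and the medium. It had no number from the calculation. I begin with the same drawing: `C[C:4](=O)[O:9]/[C:8](C)=[C:1](/C(F)F)[C:2](C(F)(F)F)=[O:5]>>C[C:4](=O)[O:5]/[C:2](C(F)(F)F)=[C:1](/C(F)F)[C:8](C)=[O:9]`.

As drawn, from left to right, this step is a 1,5-shift of an acyl group between the two oxygens of an enol ester of a 1,3-dicarbonyl compound.

I read the left side atom by atom. The acetyl carbon C4 sits on O9. O9 sits on C8, and C8 carries a methyl group. C8 is double-bonded to C1. C1 carries a difluoromethyl group and is joined to C2. C2 carries a trifluoromethyl group and is double-bonded to O5. Now the changes. O5-C4 forms. O9-C4 breaks. Along the chain, C2-C1 rises to a double bond and C1-C8 drops to a single bond. At the two ends, C8-O9 rises to a double bond and O5-C2 drops to a single bond. So the acetyl group ends up on the other oxygen, and the double bonds of the chain trade places.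

What would someone expect from this drawing alone? The forecaster pictured a transition state like a tetrahedral addition complex at C4, with both carbon-oxygen bonds partly present. It reasoned that no base or proton shuttle would be at hand. It reasoned that the acetyl carbonyl would have to accept the lone pair of O5 while O9-C4 loosened in the same motion. It judged that this motion would cost energy. The forecaster reasoned that the trifluoromethyl group on C2 would make O5 a poorer nucleophile and would raise the cost of forming the new bond. The forecaster inferred its barrier from these costs. It expected an almost symmetric exchange to put the transition state near the midpoint. The forecaster concluded that the transition state would be central. It thought that the two carbon-oxygen distances would be close. It expected O5-C4 to be the longer of the two, because the weak nucleophile O5 would lag a little.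

Now I turn to the calculation. One convention comes before any energy: unless something else is named, an energy here is a free energy (low modes after Grimme, 1 M) at ωB97M-V/def2-TZVP on geometries from B3LYP-D3(BJ)/def2-SVP in the gas phase, and a barrier is counted from the minimum at the reactant end of the path.

How high is the climb? The calculation gives a 13.3 kcal/mol barrier in free energy (low modes after Grimme, 1 M) above the minimum at the reactant end of the path at ωB97M-V/def2-TZVP//B3LYP-D3(BJ)/def2-SVP in the gas phase. The blind forecast of 31.0 kcal/mol for the barrier in free energy (low modes after Grimme, 1 M) above the minimum at the reactant end of the path at ωB97M-V/def2-TZVP//B3LYP-D3(BJ)/def2-SVP in the gas phase was 17.7 kcal/mol too high.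

I note the balance of the step as well: a -0.1 kcal/mol reaction energy in free energy (low modes after Grimme, 1 M) between the minima at the two ends of the path at ωB97M-V/def2-TZVP//B3LYP-D3(BJ)/def2-SVP in the gas phase.

Next, geometry. I take the forming bond. The saddle point has O5-C4 at 1.78 Å at the transition state. The forecast of 1.90 Å for O5-C4 was 0.12 Å too long, which counts as a hit. The bond then settles as O5-C4 at 1.40 Å at the product end of the path.

Now the breaking bond. The path opens with O9-C4 at 1.40 Å at the reactant end of the path. The saddle point has O9-C4 at 1.79 Å at the transition state. The forecast of 1.75 Å for O9-C4 was 0.04 Å too short, which counts as a hit.

I want the electrons too, so I fix the terms: by bond order is meant the Wiberg bond order in the IAO basis, by charge the IAO charge, at B3LYP-D3(BJ)/def2-SVP.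

I compare each atom at the two points of the path. The migrating carbon carries 0.54 e on C4 at the reactant end of the path and 0.55 e on C4 at the transition state. The oxygen that receives it carries -0.39 e on O5 at the reactant end of the path and -0.38 e on O5 at the transition state. The oxygen that gives it up carries -0.32 e on O9 at the reactant end of the path and -0.37 e on O9 at the transition state.

Then the bonds at the saddle point. Around the migrating carbon I find an O5-C4 bond order of 0.42 and an O9-C4 bond order of 0.42. Inside the chain I find a C2-C1 bond order of 1.39 and a C1-C8 bond order of 1.23. At its two ends I find a C8-O9 bond order of 1.49 and an O5-C2 bond order of 1.42.

How far has the shift come? O5-C4 has covered 44% of the way to its product bond order. Likewise, O9-C4 has covered 55% of the way to its product bond order. The two forming and breaking bonds have made 49% of their change in bond order on average. The blind forecast that the transition state would be central holds: the saddle point is central.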